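`CCc1ccc[c:7](-[c:4]2[n:6][o:1][c:9](=O)[o:2]2)c1`

A: One bond has to form, C7-N6, and three have to break: C7-C4, N6-O1 and C9-O2. Take the ethyl member as the model: `CCc1ccc[c:7](-[c:4]2[n:6][o:1][c:9](=O)[o:2]2)c1>>CCc1ccc[c:7]([N:6]=[C:4]=[O:2])c1.O=[C:9]=[O:1]`.

B: Which ring holds these atoms?

A: A five-membered ring as drawn, running through C4, N6, O1, C9 and O2 and closing back on C4, with a carbonyl oxygen outside the ring on C9. C7 is the benzene ring carbon attached to C4. In the product that same carbon stands on N6.

B: And what leaves?

A: O1 and C9, with the carbonyl oxygen, depart as carbon dioxide, `O=[C:9]=[O:1]`. The rest ends as `CCc1ccc[c:7]([N:6]=[C:4]=[O:2])c1`, with N6, C4 and O2 in a chain. C4-O2 rises to a double bond. O1-C9 rises to a double bond.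

B: Do all four members share that ring and that list of bonds?

A: Yes, with the same labels in every member. What differs is one group on the benzene ring. The members are ethyl, `CCc1ccc[c:7](-[c:4]2[n:6][o:1][c:9](=O)[o:2]2)c1`; trifluoromethoxy, `O=[c:9]1[o:1][n:6][c:4](-[c:7]2cccc(OC(F)(F)F)c2)[o:2]1`; acetyl, `CC(=O)c1ccc[c:7](-[c:4]2[n:6][o:1][c:9](=O)[o:2]2)c1`; and isobutyl, `CC(C)Cc1ccc[c:7](-[c:4]2[n:6][o:1][c:9](=O)[o:2]2)c1`. In each the group stands meta to C7, with one ring carbon between C7 and the carbon that bears the group.

B: Does any group touch the five-membered ring directly?

A: None does. The group stands on the benzene ring, and C7 is the one reacting atom of that ring.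

B: How do the four sort as drawn?

A: By the atom that ties the group to the ring. Ethyl and isobutyl attach through a methylene carbon, acetyl through a carbonyl carbon, trifluoromethoxy through an oxygen.

B: Then two questions are open. How high is the barrier in each member, and what else changes from member to member?

A: For the energies, the level is ωB97M-V/def2-TZVP//B3LYP-D3(BJ)/def2-SVP in the gas phase and the energies are given in electronic energy, unless something else is named; a barrier is counted from the minimum at the reactant end of the path. The members line up in rising order of the barrier in electronic energy above the minimum at the reactant end of the path at ωB97M-V/def2-TZVP//B3LYP-D3(BJ)/def2-SVP in the gas phase: the isobutyl member, 44.9 kcal/mol, and the acetyl member, 45.0 kcal/mol, and the ethyl member, 45.1 kcal/mol, and the trifluoromethoxy member, 45.1 kcal/mol, about the same.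

B: How wide is that spread?

A: The calculation has a range of 0.2 kcal/mol between the lowest and the highest value of the barrier in electronic energy above the minimum at the reactant end of the path at ωB97M-V/def2-TZVP//B3LYP-D3(BJ)/def2-SVP in the gas phase in the series. Beside it stands a range of 0.5 kcal/mol between the lowest and the highest value of the barrier in electronic energy above the minimum at the reactant end of the path at B3LYP-D3(BJ)/def2-SVP in the gas phase in the series.

B: Now one quantity at a time. What is the reaction energy, member by member?

A: The path ends with a reaction energy for the ethyl member of -40.4 kcal/mol in electronic energy between the minima at the two ends of the path at ωB97M-V/def2-TZVP//B3LYP-D3(BJ)/def2-SVP in the gas phase, and next comes a reaction energy for the trifluoromethoxy member of -41.6 kcal/mol in electronic energy between the minima at the two ends of the path at ωB97M-V/def2-TZVP//B3LYP-D3(BJ)/def2-SVP in the gas phase. For the remaining pair the computed values are a reaction energy for the acetyl member of -40.8 kcal/mol in electronic energy between the minima at the two ends of the path at ωB97M-V/def2-TZVP//B3LYP-D3(BJ)/def2-SVP in the gas phase and a reaction energy for the isobutyl member of -40.8 kcal/mol in electronic energy between the minima at the two ends of the path at ωB97M-V/def2-TZVP//B3LYP-D3(BJ)/def2-SVP in the gas phase.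

B: On to the transition state. How do we count how far a bond has come?

A: Bond orders are Wiberg bond orders in the IAO basis, at B3LYP-D3(BJ)/def2-SVP. On that count, the transition state is central in all four members.

B: Stay with the ethyl member. What does the optimised structure look like at the reacting atoms?

A: The saddle point has C7-N6 at 2.14 Å and C7-C4 at 1.53 Å and N6-O1 at 1.95 Å and C9-O2 at 2.06 Å at the transition state of the ethyl member.

B: And the progress of those bonds?

A: C7-N6 stands at 16% of its change in bond order, and C7-C4 stands at 21% of its change in bond order. For the ring, N6-O1 stands at 66% of its change in bond order.

B: You left out C9-O2. What does it measure across the series?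

A: Across the four, in rising order of the length of C9-O2 at the transition state: the ethyl member, 2.06 Å, and the isobutyl member, 2.08 Å, about the same; the acetyl member, 2.14 Å; the trifluoromethoxy member, 2.18 Å.

B: And its progress in each member?

A: C9-O2 stands at 76% of its change in bond order at the transition state of the ethyl member, and C9-O2 stands at 82% of its change in bond order at the transition state of the trifluoromethoxy member. C9-O2 stands at 80% of its change in bond order at the transition state of the acetyl member, and C9-O2 stands at 77% of its change in bond order at the transition state of the isobutyl member.

B: How do C7-C4 and C7-N6 stand against each other in the isobutyl member?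

A: C7-C4 and C7-N6 are about equally far along at the transition state of the isobutyl member.

B: And N6-O1 against C7-N6 in the trifluoromethoxy member?

A: At the transition state of the trifluoromethoxy member, N6-O1 is further along than C7-N6.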